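The forecaster thought first of a six-membered ring that should fold into two three-membered rings. I want to retrace that thought, and I begin with what is drawn.

The reactant is `C[C:5]1=[C:8](C)C[NH:3][C:6](C)=C1`. It is one ring of six atoms. N3 is bonded to C6 and to a methylene carbon. That methylene carbon is bonded to C8. C5 and C8 share a double bond. One ring carbon with a hydrogen stands between C5 and C6. C5, C6 and C8 each bear a methyl group.

The product is `C[C:5]1([C:8]2(C)C[NH:3]2)C=[C:6]1C`. C6-C5 forms, and with the carbon between them that makes a ring of three carbons. N3-C8 forms, and with the methylene carbon that makes a second ring of three atoms. N3-C6 breaks. C8-C5 drops to a single bond. The four reacting atoms make a ring of four at the transition state.

Now the forecast. The forecaster reasoned that two small rings in place of one conjugated ring should put the product high above the reactant. It reasoned that the transition state should therefore look like the product. The forecaster judged that the methyl groups would help somewhat at the migrating end, but that this would not make up for the lost conjugation. It thought that the lone pair on nitrogen would not make up for it either. The forecaster argued that such a shift over four atoms would be awkward for the orbitals. It expected an open transition state with radical character at two centres. It pictured C6-C5 and N3-C6 as stretched to about one common length. It expected a barrier beyond thermal reach.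

I turn to geometry. At the saddle point the calculation gives 1.74 Å for C6-C5 and 2.17 Å for N3-C8 and 2.24 Å for N3-C6 at the transition state.

How far has each bond come? A word on the measures: the charges are IAO charges and the bond orders are of Wiberg's kind, in the IAO basis, at B3LYP-D3(BJ)/def2-SVP on the data set's geometries. On the carbon-carbon closure: C6-C5 has made 61% of its change in bond order at the transition state. On the two bonds to nitrogen: N3-C6 has made 72% of its change in bond order, and N3-C8 has made 27% of its change in bond order. I set the two closures side by side: the bond order of C6-C5 at the transition state, 0.56, is larger than that of N3-C8, 0.27. For the former double bond the calculation gives a bond order of 1.36 for C8-C5 at the transition state. Over the three: on average the three forming and breaking bonds stand at 53% of their change in bond order. The calculation also gives a synchronicity of 0.75 at the transition state.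

Where does the charge sit? The calculation gives N3 with a charge of -0.62 e at the transition state and C6 with a charge of 0.17 e.

Now I need energies. The convention: what follows is electronic energy at B3LYP-D3/TZVP in the gas phase wherever nothing else is named, with each barrier counted from the reactant as the data set optimised it on its own. Bond orders and charges are ours, at B3LYP-D3(BJ)/def2-SVP on the geometries of the RGD1 data set; the energies are that set's own, at B3LYP-D3/TZVP; the set assigned the saddle point to this reaction with a trained classifier, and it reports no path followed from it at a DFT level. For the climb the calculation gives a 123.1 kcal/mol barrier in electronic energy at B3LYP-D3/TZVP in the gas phase (above the reactant as the data set optimised it on its own). Between the two sides it gives a reaction energy in electronic energy at B3LYP-D3/TZVP in the gas phase (between the molecules of the two sides, each as the data set optimised it on its own) that comes to 64.7 kcal/mol. For the way back it gives a reverse barrier in electronic energy at B3LYP-D3/TZVP in the gas phase (above the product as the data set optimised it on its own) that comes to 58.4 kcal/mol.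

Now the verdicts, one at a time. On the new carbon-carbon bond: the blind forecast of 2.05 Å for C6-C5 at the transition state came out 0.31 Å too long. On the bond that nitrogen gives up: the forecast of 2.05 Å for N3-C6 came out 0.19 Å too short. On the position of the transition state: the blind forecast that the transition state would be late does not hold: this is a central transition state. On the barrier: the blind forecast of 72.0 kcal/mol for the barrier in electronic energy at B3LYP-D3/TZVP in the gas phase (above the reactant as the data set optimised it on its own) came out 51.1 kcal/mol too low.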